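What happens between these two molecules, atom by atom, and where does the barrier of this step stand?

Take the groups in the drawn reaction, `CO[C:9](C)=[C:1]=O.C1CC([CH:4]=[O:8])C1>>CO[C@@:9]1(C)[C:1](=O)[O:8][C@H:4]1C1CCC1`: C9 carries a methoxy group and a methyl group, and C4 carries a hydrogen and a cyclobutyl ring. The step drawn here, read from left to right, is a [2+2] cycloaddition of a ketene with a carbonyl compound to a beta-lactone.

The ketene partner is `CO[C:9](C)=[C:1]=O`. Its two adjacent double bonds run from C9 to C1 and from C1 to an oxygen that carries no label. C1 bears no hydrogen and no substituent of its own. C9 bears no hydrogen either: its two substituents are the methoxy group, bound through its oxygen, and the methyl group. The carbonyl partner is `[O:8]=[CH:4]C1CCC1`, an aldehyde. Its C4-O8 double bond stands directly on a carbon of the four-membered carbocycle, and that ring has no further substituent.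

Two new bonds join the partners. C9-C4 forms between the substituted ketene carbon and the aldehyde carbon, and C1-O8 forms between the ketene carbonyl carbon and the aldehyde oxygen. C9-C1 drops to a single bond, and C4-O8 drops to a single bond. The double bond from C1 to the unlabelled oxygen stays as drawn, and no bond breaks.

The product, `CO[C@@:9]1(C)[C:1](=O)[O:8][C@H:4]1C1CCC1`, holds one new four-membered ring made of C9, C1, O8 and C4. C1 is now a ring carbonyl carbon bearing O8. C9 bears the methoxy and methyl groups, C4 bears the hydrogen and the cyclobutyl ring, and both are stereocentres with their configurations drawn.

Counted from the separated molecules: electronic energies, gas phase, geometries from B3LYP-D3(BJ)/def2-SVP throughout. At M06-2X/def2-TZVP this step's barrier is 16.1 kcal/mol, at ωB97M-V/def2-TZVP 14.9 kcal/mol: a move by -1.2 kcal/mol. Eight of ten of the 357 steps of its class computed alike show a move between -1.3 kcal/mol and 0.0 kcal/mol, with a median of -0.9 kcal/mol: this step lies inside that span. In eight of ten or more of these steps the class's median, added to the barrier at M06-2X/def2-TZVP, gave the barrier at ωB97M-V/def2-TZVP to within 0.9 kcal/mol: on a next step of the class computed alike allow for that much. Held against this step: the sum, 15.2 kcal/mol, lies 0.3 kcal/mol from the barrier at ωB97M-V/def2-TZVP, 14.9 kcal/mol: inside the allowance.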